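How high is the barrier here? I start with the drawing.

`Cc1ccc2c(c1)[nH][c:1]([C:4](=[O:2])[NH:7][c:6]1cccc(C(N)=O)c1)[cH:5]2`

I see an indole with a methyl group on its benzene ring. In its pyrrole ring, C1 sits beside the ring nitrogen and beside C5, which carries a hydrogen. C1 holds the carbonyl carbon C4. C4 carries O2 and N7. N7 carries H7 and C6. C6 belongs to a second benzene ring, and that ring bears a primary amide group.

What happens here is a rotation about the carbon-nitrogen bond of an N-aryl amide.

The moving part is C4-N7. On its one end sit O2 and C1, with the indole behind C1. On its other end sit H7 and C6, with the whole aryl ring behind C6.

The source of geometries and energies is the neural network potential OrbMol v2.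

The drawing leaves me with questions. Which atom faces O2 at each end of the turn? Where do the groups on N7 go at the top? Does N7 keep its bonds in one plane? Does C4-N7 stretch? Do the neighbouring bonds on C4 respond? Does the indole tilt? Does the aryl ring stay still?

I take the sides of the bond now. C6 and H7 trade places: C6 is on the side of O2 at the outset, H7 at the finish. The torsion O2-C4-N7-H7 moves from about 175° through 69° at the top to about 0°. At the outset the dihedral angle O2-C4-N7-C6 is about 0°, at the top -61°, at the finish about -165°. At the top C6 and H7 straddle the carbonyl plane and lean toward O2.

Then I turn to the nitrogen. At the top the angle sum at N7 comes to about 340°; it is 360° at the outset and 359° at the finish.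

Next come the bonds. At the outset C4-N7 is 1.36 Å, at the top 1.44 Å, at the finish 1.37 Å. C4-C1 moves from 1.48 Å through 1.45 Å at the top to 1.48 Å. C4-O2 moves from 1.22 Å through 1.21 Å at the top to 1.22 Å.

Then I check the groups at either end. The tilt about C1-C4, counted from flat, moves from about 5° through about 5° at the top to about 10°. A turn about N7-C6 comes with the motion.

The potential learned to reproduce ωB97M-V/def2-TZVPD energies and forces.

Only the energies remain for me to read.

Barriers are measured from the first minimum and given as gas-phase electronic energy.

I find a climb of 13.6 kcal/mol to the saddle point.

Only one starting conformer was followed.

From the finish I read a return barrier of 10.8 kcal/mol. The end lies 2.8 kcal/mol above the start.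

The bond can also turn with the nitrogen pyramid inverted; that saddle point was not computed.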